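`CC(C)(C)/[CH:4]=[CH:1]/[CH2:2][N:6]=[N+:3]=[N-:7]>>CC(C)(C)[C@@H:4]([CH:1]=[CH2:2])[N:7]=[N+:3]=[N-:6]`

`Fc1cc(F)cc(/[CH:4]=[CH:1]/[CH2:2][N:6]=[N+:3]=[N-:7])c1>>Fc1cc(F)cc([C@@H:4]([N:7]=[N+:3]=[N-:6])[CH:1]=[CH2:2])c1`

Each of the two reactions drawn here, read from left to right, is a [3,3]-sigmatropic shift of an allylic azide (Winstein rearrangement).

Both reactions share one reacting frame: a three-carbon allyl unit, C2, C1 and C4, with an azide chain, N6, N3 and N7, attached at the methylene carbon C2. C1 and C4 are joined by a double bond. N6 is the azide nitrogen bonded to C2, N3 the central nitrogen and N7 the free end. In both reactions, the new bond N7-C4 forms and the bond N6-C2 breaks, in the same step. C2-C1 rises to a double bond and C1-C4 drops to a single bond. The azide chain stays whole and is now attached through N7, with N6 as its free end. The one change lies on C4, an atom that gains a bond. The tert-butyl member carries a tert-butyl group there, a quaternary carbon with three methyl groups. The 3,5-difluorophenyl member carries a benzene ring there, joined through one ring carbon, with fluorine on the third and fifth ring carbons counted from that one. Each product is a branched allylic azide: C4 bears a hydrogen, the azide, the varied group and a vinyl group made of C1 and C2.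

Which barrier is the lower is said only for gaps over 1.0 kcal/mol; both members' barriers are counted from the reactant at its lowest located minimum; the geometries come from B3LYP-D3(BJ)/def2-SVP for both kinds of energy, the harmonic frequencies from the same level; every barrier below is computed at B3LYP-D3(BJ)/def2-SVP in the gas phase; for the free energies every molecule counts as an ideal gas at 1 atm and 298.15 K.

The tert-butyl member's barrier stands at 23.5 kcal/mol and the 3,5-difluorophenyl member's at 25.8 kcal/mol in electronic energy, a gap of 2.3 kcal/mol with the tert-butyl member as the lower.

In free energy one finds a barrier of 24.1 kcal/mol for the tert-butyl member and of 25.8 kcal/mol for the 3,5-difluorophenyl member: the tert-butyl member has the lower barrier, by 1.7 kcal/mol.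

The change from electronic energy to free energy moves the tert-butyl member's barrier by +0.6 kcal/mol and the 3,5-difluorophenyl member's by 0.0 kcal/mol; taken as the 3,5-difluorophenyl member's barrier less the tert-butyl member's, the gap is +2.3 kcal/mol in electronic energy and +1.7 kcal/mol in free energy, a move of 0.6 kcal/mol.

For the 107 pairs counted in this class, which 83 reactions make up, the median size of a barrier's move is 0.1 kcal/mol, that of a gap's move 0.3 kcal/mol; 0.6 kcal/mol or less is the move of eight gaps in ten; where the gap is called in electronic energy, in 93 pairs, the order holds in free energy in 88, turns in none and is too close to call in 5; the count takes in this pair too.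

Should a further pair of this class come up, carry the gap over from electronic energy to free energy unchanged and allow 0.6 kcal/mol, which covers eight cases of ten; a barrier's own median move, 0.1 kcal/mol, does not exceed a gap's 0.3 kcal/mol; these numbers leave aside how near the harmonic treatment comes to the truth.

Worked on this pair: a move of 0.6 kcal/mol, within the allowance of 0.6 kcal/mol; and the order stands: the lower barrier is the tert-butyl member's in electronic energy and in free energy.

How often such an estimate holds was counted on some computed cases of the class; for further cases it may hold less often.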